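In `[Cl:1][CH:3]1CCCC1` the atom C3 is a member of an all-carbon ring of five atoms. It bears Cl1, one hydrogen and two ring carbons, and no other group stands on it. In `Cc1ccc[n:4]c1` the atom N4 is the nitrogen of a six-membered ring. Both ring carbons next to N4 carry hydrogen, and the methyl group sits on the ring carbon next but one to N4.

The step as drawn is `Cc1ccc[n:4]c1.C1CC[CH:3]([Cl:1])C1>>Cc1ccc[n+:4]([CH:3]2CCCC2)c1.[Cl-:1]`. The step drawn here, read from left to right, is a Menshutkin-type alkylation of an azine at nitrogen by an alkyl halide. Two bonds change: N4-C3 forms and C3-Cl1 breaks. On the right of the arrow N4 carries a positive formal charge and the five-membered ring, and Cl1 stands alone as an anion.

The forecaster reasoned that a neutral nitrogen and a decent but unremarkable leaving group would fix the height of the barrier. The forecaster expected both bond changes to run in one stage through one transition state. It argued that a neutral nitrogen and a separation of charge would stretch the leaving bond further than the forming bond had shortened, so C3-Cl1 should lead. The forecaster reasoned that charge created along the way would pull the transition state toward the product side, so it should be late.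

Now the path itself. The level is B3LYP-D3(BJ)/ma-def2-SVP (with p functions on hydrogen) in a conductor-like polarizable continuum model of acetonitrile and the energies are given in electronic energy, unless something else is named; a barrier is counted from the complex of the two partners; the geometries were optimised in that medium too. By bond order is meant the Wiberg bond order in the IAO basis.

The atoms to watch are N4, C3 and Cl1, and at 25% of the stretch of the path in which the bonds change the electronic energy at B3LYP-D3(BJ)/ma-def2-SVP (with p functions on hydrogen) in a conductor-like polarizable continuum model of acetonitrile is 15.0 kcal/mol above the complex of the two partners, with N4-C3 at 2.58 Å (bond order 0.09), C3-Cl1 at 2.32 Å (0.57).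

Where does the transition state lie? The transition state comes at 39% of the stretch of the path in which the bonds change. The blind forecast that the transition state would be late does not hold: judged by how far the bond changes have come at the transition state, 41% on average (under 40% early, over 60% late), the transition state is central; the per cent of the stretch says where it lies on the way, which is another measure.

How high is the saddle point? The climb comes out as a barrier in electronic energy above the complex of the two partners at ωB97M-V/def2-TZVP//B3LYP-D3(BJ)/ma-def2-SVP (with p functions on hydrogen) in a conductor-like polarizable continuum model of acetonitrile that comes to 23.8 kcal/mol. Beside it stands a barrier in electronic energy above the complex of the two partners at B3LYP-D3(BJ)/ma-def2-SVP (with p functions on hydrogen) in a conductor-like polarizable continuum model of acetonitrile that comes to 16.7 kcal/mol. The blind forecast of 25.0 kcal/mol for the barrier in electronic energy above the complex of the two partners at B3LYP-D3(BJ)/ma-def2-SVP (with p functions on hydrogen) in a conductor-like polarizable continuum model of acetonitrile was 8.3 kcal/mol too high.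

Do N4-C3 and C3-Cl1 change together or one after the other? The blind forecast that C3-Cl1 would change before N4-C3 along the path holds: along the path C3-Cl1 changes before N4-C3. Here C3-Cl1 is half changed at 33% of the stretch of the path in which the bonds change, and N4-C3 is half changed at 62% of that stretch. At the transition state, N4-C3 is less advanced than C3-Cl1.

How many stages does the path have? The blind forecast that the path would run in one stage holds: the path runs in one stage.

The same two bonds, N4-C3 and C3-Cl1, come up once more, and at 97% of the stretch of the path in which the bonds change the electronic energy at B3LYP-D3(BJ)/ma-def2-SVP (with p functions on hydrogen) in a conductor-like polarizable continuum model of acetonitrile is 7.9 kcal/mol below the complex of the two partners, with N4-C3 at 1.69 Å (bond order 0.81), C3-Cl1 at 3.19 Å (0.01).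

At 97% of that stretch the path is not yet at its end: the energy there lies 13.5 kcal/mol above the minimum at the product end of the path. The calculation gives a reaction energy of -21.4 kcal/mol in electronic energy between the minima at the two ends of the path at B3LYP-D3(BJ)/ma-def2-SVP (with p functions on hydrogen) in a conductor-like polarizable continuum model of acetonitrile. With the geometries unchanged, a better level, ωB97M-V/def2-TZVP, gives this step a reaction energy of -14.2 kcal/mol.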